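Which of four ways of closing one six-membered ring around nitrogen comes with the lowest barrier?

The diene is `C[C:1](=[CH2:4])[C:3](F)=[CH2:7]`. C1 carries a methyl group and the methylene end C4; C3 carries the fluorine and the methylene end C7. Its partner is `C/[N:8]=[CH:2]/C1CC1`, in which N8 bears a methyl group, C2 bears the cyclopropyl group, and the two are joined by a double bond. Whatever the path, the ring closes through the two diene ends and the two atoms of that double bond: C1-C4 and C3-C7 drop to single bonds, C1-C3 rises to a double bond, and C2-N8 drops to a single bond.

The fork has two parts. The first is which diene end meets which atom of the partner. In `C[C:1](=[CH2:4])[C:3](F)=[CH2:7].C/[N:8]=[CH:2]/C1CC1>>C[C:1]1=[C:3](F)[CH2:7][C@H:2](C2CC2)[N:8](C)[CH2:4]1`, drawn for path 4, C7-C2 and C4-N8 are the new bonds, and path 3 makes the same pair. In `C[C:1](=[CH2:4])[C:3](F)=[CH2:7].C/[N:8]=[CH:2]/C1CC1>>C[C:1]1=[C:3](F)[CH2:7][N:8](C)[C@@H:2](C2CC2)[CH2:4]1`, drawn for path 2, C4-C2 and C7-N8 are the new bonds, and path 1 makes that pair. The second part is a name at the transition state, where the reacting atoms form a ring of six: paths 4 and 2 are exo, paths 3 and 1 endo. The products `C[C:1]1=[C:3](F)[CH2:7][C@H:2](C2CC2)[N:8](C)[CH2:4]1` and `C[C:1]1=[C:3](F)[CH2:7][C@@H:2](C2CC2)[N:8](C)[CH2:4]1` are mirror images, and the same goes for `CC1=C(F)CN(C)[C@@H](C2CC2)C1` and `CC1=C(F)CN(C)[C@H](C2CC2)C1`. The hand drawn is arbitrary, as each path gives both enantiomers of its product. Which pair of bonds and which name go with which barrier, and what differs at the transition states?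

How far has each new bond come at its transition state? Throughout, charges are IAO charges and bond orders are Wiberg bond orders in the IAO basis, at B3LYP-D3(BJ)/def2-SVP. C7-C2 has made 23% of its change in bond order at the transition state of path 4, and C4-N8 has made 55% of its change in bond order. C4-C2 has made 25% of its change in bond order at the transition state of path 2, and C7-N8 has made 54% of its change in bond order. C7-C2 has made 38% of its change in bond order at the transition state of path 3, and C4-N8 has made 46% of its change in bond order. C4-C2 has made 41% of its change in bond order at the transition state of path 1, and C7-N8 has made 44% of its change in bond order.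

How high does each transition state stand? For the energies, unless something else is named, barriers are counted from the separated molecules and given in electronic energy, in the gas phase, at ωB97M-V/def2-TZVP//B3LYP-D3(BJ)/def2-SVP. In rising order of the barrier in electronic energy above the separated molecules at ωB97M-V/def2-TZVP//B3LYP-D3(BJ)/def2-SVP in the gas phase: path 4, 25.4 kcal/mol; path 3, 27.7 kcal/mol, and path 2, 27.9 kcal/mol, about the same; path 1, 30.2 kcal/mol.

What does that mean for the two paths that share a pair of new bonds? Path 4 is favoured over path 3, of the paths computed. Between those two, the barrier in electronic energy above the separated molecules at ωB97M-V/def2-TZVP//B3LYP-D3(BJ)/def2-SVP in the gas phase of path 3 lies 2.3 kcal/mol above that of path 4. Across the two pairs of new bonds, with the name exo in common, the barrier in electronic energy above the separated molecules at ωB97M-V/def2-TZVP//B3LYP-D3(BJ)/def2-SVP in the gas phase of path 4 lies 2.5 kcal/mol below that of path 2.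

And the two sides of the reaction? In rising order of the reaction energy in electronic energy between the separate, relaxed molecules of the two sides at ωB97M-V/def2-TZVP//B3LYP-D3(BJ)/def2-SVP in the gas phase: path 3, -32.9 kcal/mol, and path 4, -32.9 kcal/mol, and path 2, -32.7 kcal/mol, about the same; path 1, -31.4 kcal/mol. The last two paths in that list give the same racemic product, so the gap between their reaction energies can only come from the conformers computed.

Do the two new bonds keep pace on each path? At the transition state of path 4, C4-N8 is further along than C7-C2. At the transition state of path 2, C4-C2 is less advanced than C7-N8. At the transition state of path 1, C7-N8 and C4-C2 are about equally far along.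

Where on the path does each transition state stand? The transition state of path 4 is early, and the transition state of path 2 is early. The transition state of path 3 is central, and the transition state of path 1 is central.

Next come the methylene ends of the diene. Among the exo structures, the calculation has -0.41 e on C7 at the transition state of path 4 beside -0.16 e on C4. Its exo counterpart has -0.35 e on C4 at the transition state of path 2 beside -0.19 e on C7. Among the endo structures, the optimised geometry has -0.37 e on C7 at the transition state of path 3 beside -0.18 e on C4. Its endo counterpart has -0.31 e on C4 at the transition state of path 1 beside -0.23 e on C7.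

One atom remains, the nitrogen N8 of the partner. In rising order of the charge on N8 at the transition state: path 1, -0.26 e, and path 3, -0.26 e, about the same; path 2, -0.19 e, and path 4, -0.18 e, about the same.

Does the barrier go along with the charge on N8 at the transition state?

Among the four paths, in every pair that differs in both, the lower barrier in electronic energy above the separated molecules at ωB97M-V/def2-TZVP//B3LYP-D3(BJ)/def2-SVP in the gas phase goes with the less negative charge on N8 at the transition state; in two further pairs the barrier differs though that charge does not.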